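Begin with the drawing: `CC[C:3]#[N+:4][N-:8]C.CCOC(=O)[C:5]#[CH:1]>>CCOC(=O)[c:5]1[n:8](C)[n:4][c:3](CC)[cH:1]1`. An ethyl group sits on C3 and a methyl group sits on N8, while N4 stands between them with the formal positive charge and N8 has the formal negative one. On the other molecule, C1 carries a hydrogen and C5 carries the ethyl ester group.

The step drawn here, read from left to right, is a 1,3-dipolar cycloaddition of a nitrile imine to an alkyne.

Partner A is `CC[C:3]#[N+:4][N-:8]C`, which bears C3, N4 and N8, and partner B is `[CH:1]#[C:5]C(=O)OCC`, which bears C1 and C5. Two bonds form, C3-C1 and N8-C5. The product is a five-membered ring with the ester group and the ethyl group on it. In what comes, the bond orders are of Wiberg's kind, in the IAO basis and the charges are IAO charges, at B3LYP-D3(BJ)/def2-SVP.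

The forecaster reasoned that the filled orbital of partner A would be concentrated on C3. It expected the empty orbital of partner B to lean toward C1, the carbon remote from the ester group. The forecaster concluded that the strongest overlap should develop between those two carbons, so C3-C1 should be further along than N8-C5 at the transition state. The forecaster argued that N8-C5 would trail because C5 would be less inviting to the nitrogen and the nitrogen lone pair less polarizable than the carbon end. The forecaster guessed a distance for each new bond, with the wider one for N8-C5. The forecaster thought that a reactive dipole and a good alkyne partner should keep the barrier down, and it guessed a figure.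

Now the saddle point itself. The optimised structure shows C3-C1 at 2.26 Å and N8-C5 at 2.68 Å at the transition state, with a single imaginary frequency of 264i cm-1. The blind forecast of 2.20 Å for C3-C1 at the transition state was 0.06 Å too short, which counts as a hit. On the nitrogen side, the forecast of 2.50 Å for N8-C5 was 0.18 Å too short. The closed ring has C3-C1 at 1.41 Å at the product end of the path and N8-C5 at 1.37 Å.

How far have the bonds come? The saddle structure carries a C3-C1 bond order of 0.25 at the transition state and an N8-C5 bond order of 0.11. Of the bonds already present, the calculation has a C3-N4 bond order of 2.08 and a C1-C5 bond order of 2.60. C3-C1 has covered 17% of the way to its product bond order, and N8-C5 has covered 8% of the way to its product bond order. Along the path N8-C5 lags behind C3-C1. On the sequence at the saddle point, the blind forecast that C3-C1 would be further along than N8-C5 at the transition state has the numbers leaning in its favour: they put C3-C1 ahead, though not by enough on every measure for a firm call. The saddle point is early, and the path runs in one stage.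

How high is the climb? Energies are given in electronic energy at ωB97M-V/def2-TZVP//B3LYP-D3(BJ)/def2-SVP in the gas phase and a barrier is counted from the separated molecules, unless something else is named. The calculation gives a 1.3 kcal/mol barrier at ωB97M-V/def2-TZVP//B3LYP-D3(BJ)/def2-SVP in the gas phase, in electronic energy, above the separated molecules. The blind forecast of 9.0 kcal/mol for the barrier in electronic energy above the separated molecules at ωB97M-V/def2-TZVP//B3LYP-D3(BJ)/def2-SVP in the gas phase was 7.7 kcal/mol too high. A second count gives a 6.8 kcal/mol barrier at ωB97M-V/def2-TZVP//B3LYP-D3(BJ)/def2-SVP in the gas phase, in electronic energy, above the complex of the two partners.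

What does it cost to bend each partner into shape? The electronic distortion energy of partner B at B3LYP-D3(BJ)/def2-SVP in the gas phase, 4.3 kcal/mol, is smaller than that of partner A, 6.3 kcal/mol. Against that bending stands an electronic interaction energy of -14.4 kcal/mol between the two distorted partners at the transition state at B3LYP-D3(BJ)/def2-SVP in the gas phase.

Where does the step end? The ring closes with a -120.6 kcal/mol reaction energy at ωB97M-V/def2-TZVP//B3LYP-D3(BJ)/def2-SVP in the gas phase, in electronic energy, between the separate, relaxed molecules of the two sides.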